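`C[CH2:5][OH:8].Fc1cccc([N:6]=[CH2:3])c1>>C[CH:5]=[O:8].Fc1cccc([NH:6][CH3:3])c1`

`C[CH2:5][OH:8].CC(C)[N:6]=[CH2:3]>>C[CH:5]=[O:8].CC(C)[NH:6][CH3:3]`

The two reactions shown share their class: either one, taken from left to right as drawn, is an uncatalysed transfer of two hydrogens from an alcohol to an imine.

One change separates the two reactions: the group on N6, a 3-fluorophenyl ring in the 3-fluorophenyl member and an isopropyl group in the isopropyl member. Left-hand side of each: ethanol plus the imine, with C3 as a methylene end double-bonded to N6. Right-hand side of each: acetaldehyde plus a secondary amine, in which N6 carries the former H8 and a methyl group, that methyl being C3 with the former H5 on it. Bond bookkeeping, told once for both members. New on the right-hand side: H5-C3 and H8-N6. Gone from the left-hand side: H5-C5 and O8-H8. Then the two bonds between heavy atoms: C3-N6 drops to a single bond, and C5-O8 rises to a double bond. Now the changed group. It sits directly on N6, an atom whose bonds change, on both sides of each reaction. Its point of attachment is a ring carbon in the 3-fluorophenyl member and the central carbon of the isopropyl group in the isopropyl member. Further off, the fluorine stands meta to that ring carbon, with one ring carbon between them.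

What is compared throughout is the electronic reaction energy in the gas phase; for both members the reaction energy is taken between the separate, relaxed molecules of the two sides, right-hand side less left-hand side; the four numbers rest on the structures optimised at B3LYP-D3(BJ)/def2-SVP; a difference of 1.0 kcal/mol or less is too close to call; above that, the lower reaction energy is the more negative or less positive one.

For the reaction energy at B3LYP/def2-SVP the calculation returns -15.3 kcal/mol for the 3-fluorophenyl member and -8.8 kcal/mol for the isopropyl member; the 3-fluorophenyl member's reaction energy is the lower of the two, by 6.5 kcal/mol.

Taken at B3LYP-D3(BJ)/def2-SVP, the reaction energy is -15.6 kcal/mol in the 3-fluorophenyl member's case and -9.2 kcal/mol in the isopropyl member's: a difference of 6.4 kcal/mol, and the 3-fluorophenyl member lies lower.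

On paper, the isopropyl member's reaction forwards and the 3-fluorophenyl member's backwards add up to an exchange, whose energy is the isopropyl member's reaction energy less the 3-fluorophenyl member's.

The step from B3LYP/def2-SVP to B3LYP-D3(BJ)/def2-SVP changes the reaction energy of the 3-fluorophenyl member by -0.3 kcal/mol and that of the isopropyl member by -0.4 kcal/mol; the difference reads +6.5 kcal/mol at B3LYP/def2-SVP and +6.4 kcal/mol at B3LYP-D3(BJ)/def2-SVP and so changes by 0.1 kcal/mol.

For this class the count runs over 169 pairs, which draw on 157 reactions: one reaction energy shifts by 0.5 kcal/mol and a pair's difference by 0.2 kcal/mol (median sizes); in eight pairs out of ten the difference changes by 0.6 kcal/mol at most; a lower member can be named at B3LYP/def2-SVP in 117 pairs: at B3LYP-D3(BJ)/def2-SVP the same member is lower in 109, the other in none, and the call is too close in 8; the pairs counted for the class include this pair.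

In the case of one more pair from this class, estimate the difference at B3LYP-D3(BJ)/def2-SVP by the one at B3LYP/def2-SVP; eight times out of ten the two lie within 0.6 kcal/mol; the ranking is kept in 109 of 117 ranked pairs; for a single reaction energy the median shift is 0.5 kcal/mol: at least twice a difference's 0.2 kcal/mol; the accuracy of either level is not what these counts test.

For this pair the rule is off by 0.1 kcal/mol, a miss within the 0.6 kcal/mol that covers eight pairs in ten; the ranking is the same both times: the 3-fluorophenyl member lies lower at B3LYP/def2-SVP and at B3LYP-D3(BJ)/def2-SVP.

How often such an estimate holds was counted on some computed cases of the class; for further cases it may hold less often.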